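`CC(=O)[C:2]#[N+:7][O-:3].C[C:9](C)=[N:6]C(F)(F)F`

Question: what is meant by the barrier of this step, when one saddle point can be quoted as several correct numbers?

Answer: the bonds change in a ring of five atoms, C2, N7, O3, C9 and N6. The reaction as drawn is `CC(=O)[C:2]#[N+:7][O-:3].C[C:9](C)=[N:6]C(F)(F)F>>CC(=O)[C:2]1=[N:7][O:3][C:9](C)(C)[N:6]1C(F)(F)F`. As drawn, from left to right, this step is a 1,3-dipolar cycloaddition of a nitrile oxide to an imine. In the left-hand partner, C2 carries the acetyl group and is triple-bonded to N7, which holds O3; N7 bears the positive formal charge and O3 the negative one. In the right-hand partner, C9 carries two methyl groups and is double-bonded to N6, which bears the trifluoromethyl group. Two bonds form, C2-N6 and O3-C9. N6-C9 drops to a single bond and C2-N7 drops to a double bond. N7 stays joined to O3 in the new ring, where both formal charges are gone.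

How high does the saddle point stand? Above which zero? And what becomes of the number when the level of theory changes?

Unless the sentence names something else, read every energy as electronic energy at ωB97M-V/def2-TZVP on geometries from B3LYP-D3(BJ)/def2-SVP in the gas phase and every barrier as measured from the separated molecules. On that footing the step has a barrier that comes to 10.0 kcal/mol above the separated molecules, in electronic energy at ωB97M-V/def2-TZVP//B3LYP-D3(BJ)/def2-SVP in the gas phase. The two partners also form a complex, and the minimum at the reactant end of the path is a starting point of its own. From that minimum the step has a barrier that comes to 18.2 kcal/mol above the complex of the two partners, in electronic energy at ωB97M-V/def2-TZVP//B3LYP-D3(BJ)/def2-SVP in the gas phase. How far apart do the two zeros lie? Counted from the complex of the two partners the barrier in electronic energy at B3LYP-D3(BJ)/def2-SVP in the gas phase is 10.4 kcal/mol higher than counted from the separated molecules. The depth of the complex is no sharp number here: in a double-zeta basis close partners borrow each other's basis functions, and that lowers both the complex and the transition state by a few kcal/mol against the separated molecules.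

Now the level of theory. The geometries stay fixed and only the energy evaluation changes. What does each level give? With the saddle point and the minima on both sides kept as optimised at B3LYP-D3(BJ)/def2-SVP, the barrier in electronic energy above the separated molecules in the gas phase comes to 5.2 kcal/mol at B3LYP-D3(BJ)/def2-SVP, 12.2 kcal/mol at B3LYP/6-31G(d), 10.5 kcal/mol at PBE0-D3(BJ)/def2-TZVP, 11.2 kcal/mol at ωB97X-D/6-311+G(d,p) and 10.0 kcal/mol at ωB97M-V/def2-TZVP. Three of these levels can be held against the one that supplied the geometries. In electronic energy in the gas phase, the change from B3LYP-D3(BJ)/def2-SVP to B3LYP/6-31G(d)//B3LYP-D3(BJ)/def2-SVP raises the barrier, counted from the separated molecules, by 7.0 kcal/mol. Next in the row, in electronic energy in the gas phase, the change from B3LYP-D3(BJ)/def2-SVP to PBE0-D3(BJ)/def2-TZVP//B3LYP-D3(BJ)/def2-SVP raises the barrier, counted from the separated molecules, by 5.3 kcal/mol. The third comparison runs the same way: in electronic energy in the gas phase, the change from B3LYP-D3(BJ)/def2-SVP to ωB97X-D/6-311+G(d,p)//B3LYP-D3(BJ)/def2-SVP raises the barrier, counted from the separated molecules, by 6.0 kcal/mol.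

Where does the step lead? The ring stands closed in `CC(=O)C1=NOC(C)(C)N1C(F)(F)F`. The path has a -31.3 kcal/mol reaction energy between the minima at the two ends of the path, in electronic energy at ωB97M-V/def2-TZVP//B3LYP-D3(BJ)/def2-SVP in the gas phase. The step shows a -23.9 kcal/mol reaction energy between the minima at the two ends of the path, in electronic energy at B3LYP-D3(BJ)/def2-SVP in the gas phase.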